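Read from the drawing, the step is `COC(=O)c1ccc([C@H:4]2[CH2:6][C:5](C(F)(F)F)=[N:3]2)cc1>>COC(=O)c1ccc(/[CH:4]=[N:3]\[C:5](C(F)(F)F)=[CH2:6])cc1`. The ring of the reactant has four atoms: C4, C6, C5 and N3. C4 carries one hydrogen and an aryl ring with a methyl ester group at its para position. C5 carries the trifluoromethyl group and is double-bonded to N3. C6 is a methylene carbon bonded to both C4 and C5, and it has no substituent of its own.

As drawn, from left to right, this step is a four-electron ring opening of a 1-azetine.

Only one bond is drawn as breaking: C6-C4 breaks, and no new bond appears between atoms that were apart in the reactant. The remaining ring bonds change their drawn character. C5-N3 drops to a single bond, N3-C4 rises to a double bond, and C6-C5 rises to a double bond. The product is therefore an open chain, with the aryl group at one end and a methylene end at the other.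

The drawing says nothing about the path between these structures. The charges are IAO charges and the bond orders are of Wiberg's kind, in the IAO basis, at B3LYP-D3(BJ)/def2-SVP.

How far has C6-C4 opened when the top of the path is reached? The reactant has C6-C4 at 1.57 Å at the reactant end of the path, and the optimised saddle point, with a single imaginary frequency of 638i cm-1, has C6-C4 at 2.15 Å at the transition state. The same structure shows a C6-C4 bond order of 0.52, and C6-C4 has covered 48% of the way to its product bond order.

What has happened meanwhile in the rest of the ring? The remaining ring bonds show a C6-C5 bond order of 1.30, an N3-C4 bond order of 1.29 and a C5-N3 bond order of 1.58.

Where does this structure lie between reactant and product? This is a central transition state, and the path runs in one stage.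

Does charge separate between the two carbons of the breaking bond? On the methylene side, the calculation has C6 with a charge of -0.29 e at the reactant end of the path, then C6 with a charge of -0.33 e at the transition state. On the aryl-bearing side, it has C4 with a charge of 0.02 e at the reactant end of the path, then C4 with a charge of 0.07 e at the transition state.

How high is the climb to this saddle point, and where does the step end? The level is ωB97M-V/def2-TZVP//B3LYP-D3(BJ)/def2-SVP in the gas phase and the energies are given in electronic energy, unless something else is named; a barrier is counted from the minimum at the reactant end of the path. The ring opening requires a barrier in electronic energy above the minimum at the reactant end of the path at ωB97M-V/def2-TZVP//B3LYP-D3(BJ)/def2-SVP in the gas phase that comes to 38.9 kcal/mol. The step closes with a -3.1 kcal/mol reaction energy in electronic energy between the minima at the two ends of the path at ωB97M-V/def2-TZVP//B3LYP-D3(BJ)/def2-SVP in the gas phase.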